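What has to change in `COC(OC)[C@@H:1]1[C:4](=O)[CH:6]=[C:9]1Cl>>COC(OC)/[CH:1]=[C:9](/Cl)[CH:6]=[C:4]=O`? The drawn reactant has a ring of four atoms, with a carbonyl at C4, a chlorine on C9 and a dimethoxymethyl group on C1. C4-C1 breaks. C4-C6 rises to a double bond, C9-C1 rises to a double bond, and C6-C9 drops to a single bond. The chain from C1 through C9 and C6 to C4 stays intact, and the oxygen stays on C4. As drawn, from left to right, this step is an electrocyclic ring opening of a cyclobutenone to a vinylketene.

A careful reader has three things to ask before accepting any number for this step. How high is the saddle point on the way from the ring to the open chain? On which side of zero does the reaction energy lie? And how far do those two numbers differ from one level to another?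

The saddle point and the minima on both sides were optimised at B3LYP-D3(BJ)/def2-SVP, and each other level named here is a single point on those geometries. The level is B3LYP-D3(BJ)/def2-SVP in the gas phase and the energies are given in electronic energy, unless something else is named; a barrier is counted from the reactant at its lowest located minimum. For the height of the saddle point, the calculation finds a barrier in electronic energy above the reactant at its lowest located minimum at B3LYP-D3(BJ)/def2-SVP in the gas phase that comes to 25.7 kcal/mol. Set against the ring, the open chain shows a -3.5 kcal/mol reaction energy in electronic energy between the separate, relaxed molecules of the two sides at B3LYP-D3(BJ)/def2-SVP in the gas phase.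

What becomes of these two numbers when the basis set changes? The next level keeps the functional and takes another basis set: B3LYP-D3(BJ)/def2-TZVP. Its single points bring a barrier in electronic energy above the reactant at its lowest located minimum at B3LYP-D3(BJ)/def2-TZVP//B3LYP-D3(BJ)/def2-SVP in the gas phase that comes to 24.2 kcal/mol. Set against B3LYP-D3(BJ)/def2-SVP, B3LYP-D3(BJ)/def2-TZVP//B3LYP-D3(BJ)/def2-SVP lowers the barrier, counted from the reactant at its lowest located minimum, by 1.6 kcal/mol, both in electronic energy in the gas phase. The two sides now stand at a -5.2 kcal/mol reaction energy in electronic energy between the separate, relaxed molecules of the two sides at B3LYP-D3(BJ)/def2-TZVP//B3LYP-D3(BJ)/def2-SVP in the gas phase.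

And what becomes of them when functional and basis set both change? On the same structures, the saddle point now comes out with a barrier in electronic energy above the reactant at its lowest located minimum at M06-2X/6-31G(d)//B3LYP-D3(BJ)/def2-SVP in the gas phase that comes to 28.9 kcal/mol. Set against B3LYP-D3(BJ)/def2-SVP, M06-2X/6-31G(d)//B3LYP-D3(BJ)/def2-SVP raises the barrier, counted from the reactant at its lowest located minimum, by 3.2 kcal/mol, both in electronic energy in the gas phase. For ring and open chain, the single points yield a -0.9 kcal/mol reaction energy in electronic energy between the separate, relaxed molecules of the two sides at M06-2X/6-31G(d)//B3LYP-D3(BJ)/def2-SVP in the gas phase.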